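Notes for later, starting from the drawing: `C[C:9](=[O:3])/[CH:5]=[C:1](/C1CC1)[CH3:7]>>C/[C:9]([OH:3])=[CH:5]/[C:1](C1CC1)=[CH2:7]`. On the left, C9 carries a methyl group and the carbonyl oxygen O3, and it is joined to C5. C5 is double-bonded to C1. C1 bears a cyclopropyl ring and the methyl carbon C7, and H7 sits on C7. On the right, the former H7 sits on O3, C9 keeps its methyl group, C1 keeps the cyclopropyl ring, and C7 is a methylene end. H7-O3 forms and H7-C7 breaks. C7-C1 rises to a double bond and C5-C9 rises to a double bond, while C1-C5 drops to a single bond and C9-O3 drops to a single bond.

The step drawn here, read from left to right, is a [1,5] sigmatropic shift of hydrogen from a methyl group, cis to the carbonyl group, to the oxygen of an enone or enal, giving a dienol.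

From the structures one would expect both bond changes to pass through a single cyclic transition state, in one stage with no intermediate. The forecaster reasoned that trading the C9-O3 double bond for a weaker carbon-carbon double bond plus H7-O3 would make the step uphill. The forecaster concluded that an uphill shift would have a late transition state. The forecaster argued that bringing H7 over O3 while twisting the conjugation would make the barrier high. It expected the breaking of H7-C7 to run ahead of the forming of H7-O3.

Now the path itself. The setting, unless another is named: electronic energy, B3LYP-D3(BJ)/def2-SVP, the gas phase, with a barrier measured from the minimum at the reactant end of the path. The charges are IAO charges and the bond orders are of Wiberg's kind, in the IAO basis.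

Start with the two bonds to H7: the point at 26% of the stretch of the path in which the bonds change has an electronic energy at B3LYP-D3(BJ)/def2-SVP in the gas phase of 17.7 kcal/mol above the minimum at the reactant end of the path, with 1.54 Å for H7-O3 (bond order 0.14), 1.15 Å for H7-C7 (0.75).

Where does the transition state lie? The transition state comes at 44% of the stretch of the path in which the bonds change. On its character, the blind forecast that the transition state would be late does not hold: at the transition state the two forming and breaking bonds stand, on average, at 54% of their change in bond order; under 40% counts as early and over 60% as late, so it is central; the per cent of the stretch measures something else, the place on the way.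

Do H7-C7 and H7-O3 change together or one after the other? H7-C7 and H7-O3 are about equally far along at the transition state. H7-O3 is half changed at 43% of the stretch of the path in which the bonds change, and H7-C7 is half changed at 42% of that stretch. The blind forecast that H7-C7 would change before H7-O3 along the path stays open: the calculation does not settle it.

How high is the saddle point? The calculation gives a barrier that comes to 29.7 kcal/mol in electronic energy above the minimum at the reactant end of the path at ωB97M-V/def2-TZVP//B3LYP-D3(BJ)/def2-SVP in the gas phase. Beside it stands a barrier that comes to 27.0 kcal/mol in electronic energy above the minimum at the reactant end of the path at B3LYP-D3(BJ)/def2-SVP in the gas phase. The blind forecast of 40.0 kcal/mol for the barrier in electronic energy above the minimum at the reactant end of the path at B3LYP-D3(BJ)/def2-SVP in the gas phase was 13.0 kcal/mol too high.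

The blind forecast that the path would run in one stage holds: the path runs in one stage.

Back to H7-C7 and H7-O3 on the descent: the point at 97% of the stretch of the path in which the bonds change has an electronic energy at B3LYP-D3(BJ)/def2-SVP in the gas phase of 15.9 kcal/mol above the minimum at the reactant end of the path, with 0.98 Å for H7-O3 (bond order 0.77), 1.90 Å for H7-C7 (0.07).

From the point at 97% of that stretch the energy has 3.4 kcal/mol yet to fall to the minimum at the product end of the path. The step has a 12.5 kcal/mol reaction energy in electronic energy between the minima at the two ends of the path at B3LYP-D3(BJ)/def2-SVP in the gas phase.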